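What could the forecaster see? The structures, the list of bonds that change, the level and the medium. No length, no energy, no bond order. I start from the same place.

The reactant is `C[CH2:4][C:3](C)(C)[C:9]1(N)[O:6][CH2:5]1`. I read it slowly. C9 is a ring carbon of a three-membered ring, joined to O6 and C5, and it carries the amino group. Next to it stands C3, a carbon with two methyl groups and the ethyl group that begins at C4. The products are `C[CH2:4][C:9](N)=[C:3](C)C` and `[O:6]=[CH2:5]`. So the ethyl group has to move. C3-C4 breaks. C9-C4 forms. C9-O6 breaks and C9-C5 breaks, and the two ring atoms depart as one small molecule. C9-C3 rises to a double bond. C5-O6 rises to a double bond as well. That is the whole bookkeeping.

Now the forecast. The forecaster reasoned that the amino group would push electron density toward the carbon-oxygen bond of the ring and help it open. It thought that the ethyl group would then slide across through a bridged arrangement. The forecaster argued that a neutral molecule with no catalyst would have to pay for all of this by itself. It reasoned that three single bonds cleaving along with an alkyl shift should be costly, and it expected the new double bonds to give only part of that back. For the migrating group, the old bond was expected to be clearly stretched. The new bond was expected to be somewhat longer than the old one, since the forecaster thought that the shift would trail the ring opening. The forecaster judged that breaking would be advanced and making only partial, so it guessed a central transition state.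

Now the saddle point itself. I take the migrating group to begin with. The optimised structure has a C9-C4 distance of 1.79 Å at the transition state. On that contact, the forecast of 2.15 Å for C9-C4 is 0.36 Å longer than the calculated value. The bond being given up comes next, and the same structure shows a C3-C4 distance of 2.01 Å. The forecast of 2.05 Å for C3-C4 is 0.04 Å longer than the calculated value and counts as a hit. The guess that the new bond would be longer than the old one does not hold.

The ring is my next question. Here the geometry shows a C9-O6 distance of 2.25 Å and a C9-C5 distance of 1.58 Å.

How far has each bond come? A convention is needed here: by bond order is meant the Wiberg bond order in the IAO basis, by charge the IAO charge, at B3LYP-D3(BJ)/def2-SVP. For the ring bonds, C9-O6 stands at 83% of its change in bond order at the transition state, and C9-C5 stands at 12% of its change in bond order. For the ethyl shift, C9-C4 stands at 57% of its change in bond order, and C3-C4 stands at 60% of its change in bond order. Over the set, the four forming and breaking bonds have made 53% of their change in bond order on average. As to where the saddle point lies, the blind forecast that the transition state would be central holds: the transition state is central.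

Only the height is left. One convention beforehand: unless something else is named, an energy here is an electronic energy at ωB97M-V/def2-TZVP on geometries from B3LYP-D3(BJ)/def2-SVP in the gas phase, and a barrier is counted from the minimum at the reactant end of the path. The climb comes out as a 76.8 kcal/mol barrier in electronic energy above the minimum at the reactant end of the path at ωB97M-V/def2-TZVP//B3LYP-D3(BJ)/def2-SVP in the gas phase. Against that number, the blind forecast of 58.0 kcal/mol for the barrier in electronic energy above the minimum at the reactant end of the path at ωB97M-V/def2-TZVP//B3LYP-D3(BJ)/def2-SVP in the gas phase lies 18.8 kcal/mol under the calculated value.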